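At the reactant end of the path, before any bond has started to change, there is one molecule, `COC(OC)C(C)(C)[c:6]1[n:8][s:5][c:1](=O)[o:3]1`. Its ring has five members: going round it one passes C6, N8, S5, C1 and O3, and O3 is joined back to C6. The reaction as drawn is `COC(OC)C(C)(C)[c:6]1[n:8][s:5][c:1](=O)[o:3]1>>COC(OC)C(C)(C)[C:6]#[N+:8][S-:5].O=[C:1]=[O:3]`. The step drawn here, read from left to right, is a loss of carbon dioxide from a 1,3,4-oxathiazol-2-one to a nitrile sulfide.

The ring holds two carbons and three different heteroatoms: one oxygen, one sulfur and one nitrogen. C1 stands between S5 and O3 and carries an exocyclic carbonyl oxygen, which stays on C1 through the whole step. C6 stands between O3 and N8 and is the one ring atom with a carbon substituent. That substituent is a quaternary carbon bearing two methyl groups and an acetal carbon, and the acetal carbon holds one hydrogen and two methoxy groups. N8, S5 and O3 bear no substituent. None of the bonds of the side chain is among those that change.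

One product is `COC(OC)C(C)(C)[C:6]#[N+:8][S-:5]`, the nitrile sulfide, which keeps C6, N8, S5 and the entire side chain. The other is `O=[C:1]=[O:3]`, carbon dioxide, made up of C1, O3 and the carbonyl oxygen. Two bonds break, C6-O3 and S5-C1. Both are ring bonds, so the ring is cut in two places and falls into these two fragments. No new connection appears: every pair of atoms bonded in the products is already bonded in the ring. Two of the surviving ring bonds change instead. C1-O3 rises to a double bond, and C6-N8 is drawn as a triple bond in the nitrile sulfide. The neighbours of the reacting atoms change accordingly. S5 has N8 as its sole neighbour in the product, O3 has C1 as its sole neighbour, and C1 ends up bonded to two oxygens and nothing else. C6 retains the quaternary carbon and N8. The ring carries no formal charges as drawn, and neither does carbon dioxide, whereas the nitrile sulfide is drawn with a positive charge on N8 and a negative charge on S5.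

Energies are electronic, at B3LYP-D3(BJ)/def2-SVP in the gas phase, counted from the minimum at the reactant end of the path; how far a bond has come means the share made of its change in Wiberg bond order between the path's two ends. This step's barrier is 30.0 kcal/mol and its reaction energy +8.0 kcal/mol. The saddle point in numbers: C6-O3 2.08 Å (bond order 0.25) and S5-C1 2.14 Å (bond order 0.57). There the two breaking bonds have come 61% of their way on the mean; in its class, 144 steps computed alike, the median is 62% and eight of ten lie between 61% and 62%: this step lies at the lower edge of that span, within a point of its end. Of these steps the half with a reaction energy of +8.4 kcal/mol or under has its saddle points at a median of 62%, the other half at 62%: within a point of each other: in this class the two halves do not part; this step is of the less uphill half. Three classes computed alike, in the order of their median reaction energies, each with that median and with the median of how far the bonds have come at its saddle points: 248 steps of the kind a 1,3-dipolar cycloaddition of a diazo compound to an alkyne: -44.2 kcal/mol, 26%; 53 steps of the kind a transfer of two hydrogens from an amine borane to an imine: -19.8 kcal/mol, 38%; this step's own class, 144 steps: +8.4 kcal/mol, 62%. Over the steps of this step's class the bond in C6-O3's place is the further along at the saddle point in 100 of every 100, the one in S5-C1's place in 0; in 0 the two are level or no call can be made; in this step C6-O3 is the further along. Within one point of the median of this step's class: there lie eight of ten or more of its steps, and so much a next step of the class has to allow for.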